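`COC/[N:4]=[C:8](\C)[O:2][C:7](C)=O>>COC[N:4]([C:8](C)=[O:2])[C:7](C)=O`

`C[C:7](=O)[O:2]/[C:8](C)=[N:4]/c1cccc(F)c1>>C[C:7](=O)[N:4](c1cccc(F)c1)[C:8](C)=[O:2]`

One class holds both reactions shown: taken from left to right as drawn, either one is a Mumm rearrangement.

Both reactions work on the same chain of four atoms, N4, C8, O2 and C7, and the same two acetyl carbons. The left-hand side of each, in the methoxymethyl member and the 3-fluorophenyl member alike, has N4 double-bonded to C8, with C8 carrying a methyl group and O2. O2 links C8 to C7, the carbonyl carbon of an acetyl group. The right-hand side of each has N4 as a nitrogen with three single bonds, two of them to acetyl groups, one through C7 and one through C8. The new bond is N4-C7, which forms, and O2-C7 breaks. C8-O2 rises to a double bond and C8-N4 drops to a single bond, so O2 is a carbonyl oxygen on C8 on the right-hand side.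

One group is changed. The methoxymethyl member has a methoxymethyl group on N4, joined through its methylene carbon; the 3-fluorophenyl member has a 3-fluorophenyl group on N4, joined through a ring carbon. On both sides of each reaction this group sits directly on N4, an atom whose bonds change, and next to C8 on the left-hand side, next to C7 and C8 on the right-hand side.

The same structures, optimised at B3LYP-D3(BJ)/def2-SVP, are used for both kinds of energy, and the harmonic frequencies come from that level; a difference of 1.0 kcal/mol or less is too close to call; above that, the lower reaction energy is the more negative or less positive one; for both members the reaction energy is taken between the reactant and the product, each at its lowest located minimum, right-hand side less left-hand side; neither the level nor the medium changes: each number is a reaction energy at B3LYP-D3(BJ)/def2-SVP in the gas phase; each free energy is that of ideal gases at 1 atm and 298.15 K. The methoxymethyl member's reaction energy in electronic energy amounts to -20.4 kcal/mol, the 3-fluorophenyl member's to -13.7 kcal/mol: the methoxymethyl member is lower in reaction energy by 6.7 kcal/mol. In free energy the methoxymethyl member shows a reaction energy of -18.0 kcal/mol, the 3-fluorophenyl member one of -12.3 kcal/mol; the methoxymethyl member's reaction energy is the lower of the two, by 5.7 kcal/mol. On paper, the 3-fluorophenyl member's reaction forwards and the methoxymethyl member's backwards add up to an exchange, whose energy is the 3-fluorophenyl member's reaction energy less the methoxymethyl member's. The shifts from electronic energy to free energy are +2.4 kcal/mol (the methoxymethyl member) and +1.4 kcal/mol (the 3-fluorophenyl member); the difference reads +6.7 kcal/mol in electronic energy and +5.7 kcal/mol in free energy and so changes by 1.0 kcal/mol. From 109 reactions of this class 136 pairs were formed and counted: a pair's difference changes by a median of 0.6 kcal/mol, against 1.6 kcal/mol for a reaction energy alone, both as sizes; in eight pairs out of ten the change is 1.0 kcal/mol or less; for the 96 pairs that can be ranked in electronic energy, the ranking in free energy is the same in 91, reversed in none and too close to call in 5; this pair is part of that count. Given a further pair from this class, take the difference in free energy to be its value in electronic energy: within 1.0 kcal/mol of that value eight times out of ten; of the 96 ranked pairs the ranking survives in 91; one reaction energy alone shifts by 1.6 kcal/mol in the median, at least double the 0.6 kcal/mol of a difference; the accuracy of the harmonic treatment is not what these counts test. Held against that rule, this pair's difference changes by 1.0 kcal/mol, within the rule's 1.0 kcal/mol; in electronic energy as in free energy, the lower reaction energy belongs to the methoxymethyl member.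

How often such an estimate holds was counted on some computed cases of the class; for further cases it may hold less often.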